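Chlorine and a methyl group on one ketene, bromine and a hydrogen on the other: those are the groups on or next to the reacting atoms in `CC(Cl)=[C:2]=[O:1].O=[C:6]=[CH:7]Br>>C/C(Cl)=[C:2]1\[O:1][C:6](=O)[C@H:7]1Br`. As drawn, from left to right, this step is a [2+2] cycloaddition of two ketenes to a 4-alkylidene beta-lactone (the diketene type).

One partner is `CC(Cl)=[C:2]=[O:1]`. Its central ketene carbon is C2, double-bonded to the oxygen O1 and to an unlabelled carbon. That unlabelled carbon carries the methyl group and the chlorine, which puts both groups one atom beyond C2. The other partner is `O=[C:6]=[CH:7]Br`. Its central ketene carbon is C6, double-bonded to an unlabelled oxygen and to C7. Here the substituents sit directly on a reacting atom: C7 carries the bromine and one hydrogen.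

Note for later: the four labelled atoms come two from each ketene, and each ketene uses a different pair. The chloro ketene reacts through its carbon-oxygen double bond, C2 and O1. The bromo ketene reacts through its carbon-carbon double bond, C6 and C7.

Two bonds form between the molecules. C7-C2 is a new carbon-carbon bond, and C6-O1 is a new carbon-oxygen bond. Inside the bromo ketene, C7-C6 drops to a single bond. Inside the chloro ketene, C2-O1 drops to a single bond.

The product is `C/C(Cl)=[C:2]1\[O:1][C:6](=O)[C@H:7]1Br`, with a new four-membered ring of C2, O1, C6 and C7. In it, C2 bears an exocyclic double bond to the carbon with the methyl group and the chlorine, and C6 bears the carbonyl oxygen. C7 bears the bromine and the hydrogen and is a stereocentre as drawn.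

B3LYP-D3(BJ)/def2-SVP, gas phase, for energies, geometries and harmonic frequencies alike; in this class two molecules meet at the saddle point, and both barriers count from the separated molecules. The energy that vibrations keep at absolute zero, the zero-point energy, differs between starting point and saddle point: that difference is added. This reaction's barrier: 14.2 kcal/mol in electronic energy, 14.8 kcal/mol with zero-point energy; the correction is +0.6 kcal/mol. In the 272 reactions counted for this class the median correction is +1.3 kcal/mol, four in five from +0.8 kcal/mol to +1.9 kcal/mol. Among these reactions a correction of +1.3 kcal/mol brought the electronic barrier to the one with zero-point energy, within a margin of 0.6 kcal/mol, in at least four cases in five. Here: 14.2 kcal/mol plus 1.3 kcal/mol makes 15.5 kcal/mol, against 14.8 kcal/mol computed: 0.7 kcal/mol apart, outside the margin.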